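Let us begin with the ring of six reacting atoms in which the bonds change. Four of them come from the diene `CC/[CH:4]=[CH:8]/[CH:7]=[CH2:2]`: C2, C7, C8 and C4, with the ethyl group on C4. The other two come from the ketone `C=CC(=O)[CH:5]=[CH2:1]`: C5, which carries the carbonyl group, and C1, a methylene end. The second vinyl group of the ketone stays as drawn throughout.

How can these six atoms join up? We write one pairing on the board: `CC/[CH:4]=[CH:8]/[CH:7]=[CH2:2].C=CC(=O)[CH:5]=[CH2:1]>>C=CC(=O)[C@H:5]1[CH2:2][CH:7]=[CH:8][C@H:4](CC)[CH2:1]1`. Here C2-C5 and C4-C1 form. C5-C1 drops to a single bond, C2-C7 and C8-C4 each drop to a single bond, and C7-C8 rises to a double bond. This is the exo meta path. The other pairing reads `CC/[CH:4]=[CH:8]/[CH:7]=[CH2:2].C=CC(=O)[CH:5]=[CH2:1]>>C=CC(=O)[C@H:5]1[C@H:4](CC)[CH:8]=[CH:7][CH2:2][CH2:1]1`. Now C2-C1 and C4-C5 form, C1-C5, C2-C7 and C8-C4 again each drop to a single bond, C7-C8 again rises to a double bond, and the name is exo ortho. Each pairing also goes by a second name. With the bonds of the exo ortho path, the endo ortho path ends in `C=CC(=O)[C@@H]1CCC=C[C@@H]1CC`. With the bonds of the exo meta path, the endo meta path ends in `C=CC(=O)[C@H]1CC=C[C@@H](CC)C1`. In all four transition states, the ketone's carbonyl group is s-cis to the reacting C5-C1 double bond.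

That gives us four paths from one pair of molecules. How far has each new bond come at each transition state? How high is each barrier? Do the barriers part the paths?

We fix our terms for the bonds: the charges are IAO charges and the bond orders are of Wiberg's kind, in the IAO basis, at B3LYP-D3(BJ)/def2-SVP. We start with the exo meta path. C2-C5 has covered 26% of the way to its product bond order at the transition state of the exo meta path, and C4-C1 has covered 44% of the way to its product bond order. Now for the heights. Unless the sentence names something else, read every energy as electronic energy at ωB97M-V/def2-TZVP on geometries from B3LYP-D3(BJ)/def2-SVP in the gas phase and every barrier as measured from the separated molecules. The calculation arrives at a barrier of 15.4 kcal/mol in electronic energy above the separated molecules at ωB97M-V/def2-TZVP//B3LYP-D3(BJ)/def2-SVP in the gas phase on the exo meta path.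

We take the exo ortho path next. C2-C1 has covered 49% of the way to its product bond order at the transition state of the exo ortho path, and C4-C5 has covered 21% of the way to its product bond order. Its saddle point shows a barrier of 14.7 kcal/mol in electronic energy above the separated molecules at ωB97M-V/def2-TZVP//B3LYP-D3(BJ)/def2-SVP in the gas phase on the exo ortho path.

The endo names come now, with the ortho pairing in front of us. C2-C1 has covered 48% of the way to its product bond order at the transition state of the endo ortho path, and C4-C5 has covered 19% of the way to its product bond order. Here we reach a barrier of 13.9 kcal/mol in electronic energy above the separated molecules at ωB97M-V/def2-TZVP//B3LYP-D3(BJ)/def2-SVP in the gas phase on the endo ortho path.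

One path remains on the board. C2-C5 has covered 25% of the way to its product bond order at the transition state of the endo meta path, and C4-C1 has covered 45% of the way to its product bond order. For this one the computed value is a barrier of 14.7 kcal/mol in electronic energy above the separated molecules at ωB97M-V/def2-TZVP//B3LYP-D3(BJ)/def2-SVP in the gas phase on the endo meta path.

Now we lay the four side by side. Across them we find a range of 1.5 kcal/mol between the lowest and the highest value of the barrier in electronic energy above the separated molecules at ωB97M-V/def2-TZVP//B3LYP-D3(BJ)/def2-SVP in the gas phase in the series. What of the two endo paths? The barrier in electronic energy above the separated molecules at ωB97M-V/def2-TZVP//B3LYP-D3(BJ)/def2-SVP in the gas phase of the endo ortho path and that of the endo meta path lie 0.8 kcal/mol apart, which counts as about the same. The endo ortho path and the endo meta path lie too close to name a winner. And the two ortho paths? The barrier in electronic energy above the separated molecules at ωB97M-V/def2-TZVP//B3LYP-D3(BJ)/def2-SVP in the gas phase on the endo ortho path, 13.9 kcal/mol, and that on the exo ortho path, 14.7 kcal/mol, are about the same.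

Where do the four saddle points stand along their paths? The transition state is early in all four paths. Which new bond has come further in each? For the meta names, at the transition state of the exo meta path, C2-C5 is less advanced than C4-C1, and C4-C1 is further along than C2-C5 at the transition state of the endo meta path. For the ortho names, at the transition state of the exo ortho path, C4-C5 is less advanced than C2-C1, and C2-C1 is further along than C4-C5 at the transition state of the endo ortho path.

Where do the four paths end, once the products have relaxed? In rising order of the reaction energy in electronic energy between the separate, relaxed molecules of the two sides at ωB97M-V/def2-TZVP//B3LYP-D3(BJ)/def2-SVP in the gas phase: the endo meta path, -45.6 kcal/mol, and the exo ortho path, -45.3 kcal/mol, and the exo meta path, -45.1 kcal/mol, and the endo ortho path, -44.7 kcal/mol, about the same.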